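`N#CC[C@@H:3]1[CH2:5][C@H:8]2[CH:10]=[CH:11][C@@H:6]1[CH:4]=[CH:7]2>>N#CC[CH:3]=[CH2:5].[cH:8]1[cH:10][cH:11][cH:6][cH:4][cH:7]1`

`N#Cc1cccc([C@H:3]2[CH2:5][C@@H:8]3[CH:10]=[CH:11][C@H:6]2[CH:4]=[CH:7]3)c1>>N#Cc1cccc([CH:3]=[CH2:5])c1.[cH:8]1[cH:10][cH:11][cH:6][cH:4][cH:7]1`

The two reactions drawn here belong to one class: read from left to right, each is a retro-Diels-Alder loss of an alkene from a bicyclooctadiene to an arene.

Same in both: the bicyclic core, with bridgehead carbons C8 and C6 joined by three two-carbon bridges. One bridge is saturated, running from C5 to C3, and the other two carry the drawn double bonds C10-C11 and C4-C7. The bond changes are also shared. C8-C5 and C6-C3 break, which takes the saturated bridge out of the core, and no bond forms between atoms that started apart. C3-C5 rises to a double bond. C8-C10, C8-C7, C11-C6 and C6-C4 start as single bonds and gain double-bond character, while C10-C11 and C4-C7 start as double bonds and end as bonds of a benzene ring. The one thing that differs is the group on C3, so it sits directly on an atom that loses a bond. C5 is a plain methylene. In the cyanomethyl member, C3 carries a methylene bearing a cyano group. In the 3-cyanophenyl member, C3 carries a benzene ring, bonded through one ring carbon, with a cyano group meta to that link. Products: benzene, `c1ccccc1`, from the six core carbons, plus an alkene built on C3 and C5 that keeps the group. That alkene is `C=CCC#N` for the cyanomethyl member and `C=Cc1cccc(C#N)c1` for the 3-cyanophenyl member.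

Both members' barriers are counted from the reactant at its lowest located minimum; the level and the medium stay the same throughout: B3LYP-D3(BJ)/def2-SVP, in the gas phase; at 1.0 kcal/mol or less a gap counts as too close to call; each structure is optimised at B3LYP-D3(BJ)/def2-SVP, and the harmonic frequencies are computed on it at the same level; 298.15 K and 1 atm, ideal gas, are the conditions of the free energies.

For the cyanomethyl member the barrier in electronic energy is 28.6 kcal/mol, for the 3-cyanophenyl member it is 23.4 kcal/mol: the 3-cyanophenyl member has the lower barrier, by 5.2 kcal/mol.

The barriers in free energy are 25.7 kcal/mol for the cyanomethyl member and 20.5 kcal/mol for the 3-cyanophenyl member, a gap of 5.2 kcal/mol with the 3-cyanophenyl member as the lower.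

The change from electronic energy to free energy moves the cyanomethyl member's barrier by -2.9 kcal/mol and the 3-cyanophenyl member's by -2.9 kcal/mol: taken as the 3-cyanophenyl member's barrier less the cyanomethyl member's, the gap is -5.2 kcal/mol before the change and after, the same to the tenth.

Among 130 counted pairs that 110 reactions of the class form, 2.9 kcal/mol is the median size of a barrier's move and 0.2 kcal/mol that of a gap's; eight of ten gaps move by 0.6 kcal/mol or less; the order that is called in electronic energy, in 61 pairs, stands in free energy in 60, is turned round in none and is too close to call in 1; the class's count takes in this pair too.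

With a further pair of the class in view, the gap in free energy is usually found within 0.6 kcal/mol of the gap in electronic energy; against a gap's 0.2 kcal/mol, a barrier's own median move is 2.9 kcal/mol: twice as much or more; how true the harmonic treatment is lies outside these numbers.

Here the gap moves by 0.0 kcal/mol, which is within the allowance of 0.6 kcal/mol; the 3-cyanophenyl member has the lower barrier in electronic energy and in free energy alike: the order holds.

How often such an estimate holds was counted on some computed cases of the class; for further cases it may hold less often.

Outside that comparison, on the same geometries, the more reliable ωB97M-V/def2-TZVP gives electronic barriers of 35.6 kcal/mol for the cyanomethyl member and 31.7 kcal/mol for the 3-cyanophenyl member.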